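`C[CH:2]1[NH:9][C:5](=O)[CH2:4]1`

Study notes, for later me: the bonds to settle are C2-C4, N9-C5, C4-C5 and C2-N9, in `C[CH:2]1[NH:9][C:5](=O)[CH2:4]1>>[H]/[N:9]=[CH:2]/C.O=[C:5]=[CH2:4]`. What changes in this step is this: a carbon-carbon bond breaks, a carbon-nitrogen bond breaks, a carbon-carbon single bond becomes a double bond and a carbon-nitrogen single bond becomes a double bond; the class of this step holds steps that start from one molecule, taken from two public data sets and computed anew, that share one pattern of such changes with it. Membership goes by the changing bonds and by which of them share an atom, not by what else the molecule bears; the largest member has 9 non-hydrogen atoms.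

The reactant `C[CH:2]1[NH:9][C:5](=O)[CH2:4]1` is a beta-lactam: a cyclic amide whose ring of four atoms runs C2, N9, C5, C4 and back to C2. C2 carries a methyl group and one hydrogen, N9 carries one hydrogen, C5 is the carbonyl carbon with its oxygen, and C4 is a methylene group bonded to C5 and C2. All four bonds on my list are ring bonds, one for each side of the ring. C2-C4 breaks and N9-C5, the amide bond, breaks; these two share no atom. C4-C5 rises to a double bond and C2-N9 rises to a double bond. One molecule gives two. The new C2-N9 double bond makes the imine `[H]/[N:9]=[CH:2]/C`, where N9 bears its hydrogen and C2 its methyl group and hydrogen. The new C4-C5 double bond makes ketene `[CH2:4]=[C:5]=O`, where C5 bears its oxygen and C4 two hydrogens. At the saddle point the reacting atoms C2, N9, C5 and C4 form a ring of four atoms.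

The two barriers told here count from the minimum at the reactant end of the path; in this class one molecule passes through the saddle point; all at B3LYP-D3(BJ)/def2-SVP in the gas phase, the geometries and harmonic frequencies too. A barrier with zero-point energy is the electronic barrier plus the change in the energy that vibrations retain at absolute zero. This step has an electronic barrier of 66.6 kcal/mol; with zero-point energy it stands at 63.5 kcal/mol: a correction of -3.1 kcal/mol. 77 of this class's steps give a median correction of -3.1 kcal/mol; their middle four fifths span -3.9 kcal/mol to -1.9 kcal/mol; the step told here lies inside that range. On a further step of the class take 3.1 kcal/mol off the electronic barrier and keep a margin of 1.2 kcal/mol: that held in at least four of five counted steps. Here: 63.5 kcal/mol with the median correction, 63.5 kcal/mol by the calculation: 0.0 kcal/mol apart, inside the margin.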